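In `C[C:9](=[CH2:4])[C:8](c1c(F)c(F)c(F)c(F)c1F)=[N+:3]=[N-:6]>>C[C:9]1=[C:8](c2c(F)c(F)c(F)c(F)c2F)[N:3]=[N:6][CH2:4]1` one bond has to be made, C4-N6, and none has to be broken outright; the other changes lie in the bonds of the chain between those two atoms. As drawn, from left to right, this step is a 1,5-electrocyclisation of a vinyldiazo compound to a 3H-pyrazole. The reactant is an open chain of five atoms, C4, C9, C8, N3 and N6, in that sequence. C4 is its terminal methylene carbon, carrying two hydrogens and joined by a double bond to C9. C9 carries a methyl group and is joined by a single bond to C8. C8 is the diazo carbon: it bears a pentafluorophenyl ring and is doubly bonded to N3. N3 carries the formal positive charge and N6, at the end of the chain, the formal negative charge, with a double bond drawn between the two. C4 and N6, the two ends of the chain, are the atoms that meet. C4-C9 drops to a single bond and C9-C8 rises to a double bond, while the link from C8 to N3 is drawn single on the right-hand side. The product is a neutral five-membered ring closed by the new C4-N6 bond: C4 is now a ring methylene bonded to N6 and C9, and the ring double bond C9-C8 carries the methyl group on C9 and the pentafluorophenyl ring on C8. On geometries from B3LYP-D3(BJ)/def2-SVP throughout: electronic energies in the gas phase, with barriers from the reactant at its lowest located minimum. At B3LYP/def2-SVP this step's barrier is 23.3 kcal/mol, at B3LYP-D3(BJ)/def2-SVP 23.0 kcal/mol: a move by -0.3 kcal/mol. The class's own record, 65 steps computed alike: a median move of -0.3 kcal/mol, eight of ten from -0.7 kcal/mol to -0.1 kcal/mol: this step lies inside that span. The class's median move is small, -0.3 kcal/mol, so it is the allowance that counts; for a next step computed alike expect the barrier at B3LYP-D3(BJ)/def2-SVP within 0.4 kcal/mol of its barrier at B3LYP/def2-SVP plus the class's median: it held in eight of ten or more of these steps. This step itself: 23.3 kcal/mol at B3LYP/def2-SVP against 23.0 kcal/mol at B3LYP-D3(BJ)/def2-SVP, 0.3 kcal/mol apart; with the median added 23.0 kcal/mol, 0.0 kcal/mol apart: within the allowance. The 65 steps counted do not include this step.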